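At the reactant end of the path lie two molecules, `[BH3-][NH3+]` and `O=C(c1cccnc1)C1CC1`, and the step as drawn is `[BH3-:4][NH3+:5].c1cncc([C:7](C2CC2)=[O:6])c1>>[BH2:4][NH2:5].c1cncc([C@H:7](C2CC2)[OH:6])c1`. The step drawn here, read from left to right, is a transfer of two hydrogens from an amine borane to a carbonyl group. In the amine borane, B4 and N5 are joined by a single bond and each carries three hydrogens; the formal charge is minus on B4 and plus on N5. Among these hydrogens, H4 is bonded to B4 and H5 to N5. In the other molecule, C7 is doubly bonded to O6 and also carries a three-membered carbon ring and a six-membered ring that holds one nitrogen. Two bonds must form, H5-O6 and H4-C7, and two must break, H5-N5 and B4-H4. H5 thus passes from N5 to O6 and H4 from B4 to C7. C7-O6 drops to a single bond in the drawn product. B4 and N5 keep two hydrogens each there and lose their formal charges.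

Energies are given in electronic energy at B3LYP-D3(BJ)/def2-SVP in the gas phase, unless something else is named, and a barrier is counted from the complex of the two partners. By bond order is meant the Wiberg bond order in the IAO basis. The path has a single stage. Where on the path does the transition state lie? The transition state lies at 39% of the stretch of the path in which the bonds change. Judged by how far the bond changes have come, the transition state is early. How high is that transition state? The calculation gives a barrier of 15.1 kcal/mol in electronic energy above the complex of the two partners at B3LYP-D3(BJ)/def2-SVP in the gas phase. Beside it stands a barrier of 18.4 kcal/mol in electronic energy above the complex of the two partners at ωB97M-V/def2-TZVP//B3LYP-D3(BJ)/def2-SVP in the gas phase.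

How do H5-O6 and H5-N5 stand against each other at the transition state? At the transition state, H5-O6 and H5-N5 are about equally far along. And how do B4-H4 and H4-C7 stand there? At the transition state, B4-H4 and H4-C7 are about equally far along. Do H5-O6 and H5-N5 change together along the path, or one after the other? Along the path H5-O6 and H5-N5 change together. Where along the path are B4-H4 and H4-C7 each half changed? B4-H4 is half changed at 40% of the stretch of the path in which the bonds change, and H4-C7 is half changed at 41% of that stretch.

The atoms to watch next are H5 and H4. 50% into the stretch of the path in which the bonds change, the electronic energy at B3LYP-D3(BJ)/def2-SVP in the gas phase stands at 8.0 kcal/mol above the complex of the two partners; H5-O6 is 1.03 Å long (bond order 0.63), H4-C7 is 1.19 Å long (0.68), H5-N5 is 1.47 Å long (0.25), B4-H4 is 1.53 Å long (0.25). The same four bonds at H5 and H4 are read again. 98% into that stretch the energy stands at -3.3 kcal/mol; H5-O6 is 0.97 Å long (bond order 0.80), H4-C7 is 1.11 Å long (0.86), H5-N5 is 1.96 Å long (0.07), B4-H4 is 1.91 Å long (0.07). The point at 98% of that stretch is not the path's end: its energy stands 6.1 kcal/mol above the minimum at the product end of the path. The step comes out with a -9.4 kcal/mol reaction energy in electronic energy between the minima at the two ends of the path at B3LYP-D3(BJ)/def2-SVP in the gas phase.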